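`N#C[C:5]1=[CH:2][CH:9]=[CH:4]CC1.O=[N+]([O-])[C:8]#[C:1]C(F)(F)F`

The question is which number answers "how high is the barrier?" for the one saddle point of the step below, and from what each number is counted.

C5 carries the cyano group and is double-bonded to C2 in its ring. C4, the other end of the chain C5, C2, C9, C4, carries one hydrogen and stands next to a methylene group. In the second molecule, C8 carries the nitro group and C1 the trifluoromethyl group, and these two carbons share a triple bond. The step as drawn is `N#C[C:5]1=[CH:2][CH:9]=[CH:4]CC1.O=[N+]([O-])[C:8]#[C:1]C(F)(F)F>>N#C[C@@:5]12CC[C@@H:4]([CH:9]=[CH:2]1)[C:8]([N+](=O)[O-])=[C:1]2C(F)(F)F`. The step drawn here, read from left to right, is a Diels-Alder reaction with an alkyne as the dienophile. Comparing the two sides, two new bonds form, C5-C1 and C4-C8. C5-C2 and C9-C4 drop to single bonds, C2-C9 rises to a double bond, and the triple bond C1-C8 becomes a double bond. At the transition state the reacting atoms form a ring of six atoms.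

How high does this saddle point stand, and above which starting point? What do other levels give on the same geometries? What does a continuum solvent do to the number?

The level here is ωB97M-V/def2-TZVP//B3LYP-D3(BJ)/def2-SVP in the gas phase and the kind of energy electronic energy, save where another is named; a barrier is measured from the separated molecules. From the two molecules apart, the step has a barrier above the separated molecules, in electronic energy at ωB97M-V/def2-TZVP//B3LYP-D3(BJ)/def2-SVP in the gas phase that comes to 12.1 kcal/mol. The minimum at the reactant end of the path offers a second starting point, and from there the step has a barrier above the complex of the two partners, in electronic energy at ωB97M-V/def2-TZVP//B3LYP-D3(BJ)/def2-SVP in the gas phase that comes to 18.3 kcal/mol. How far apart do the two starting points lie? Counted from the complex of the two partners the barrier in electronic energy at B3LYP-D3(BJ)/def2-SVP in the gas phase is 9.0 kcal/mol higher than counted from the separated molecules. One caution: in a basis of this size each partner borrows the other's basis functions once the two are close, which lowers the complex and the transition state by a few kcal/mol against the separated molecules (basis-set superposition).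

Now the geometries stay fixed and the method changes. In the calculation, keeping the structures of the saddle point and of the minima on both sides as B3LYP-D3(BJ)/def2-SVP gave them, the barrier in electronic energy above the separated molecules in the gas phase is 5.7 kcal/mol at B3LYP-D3(BJ)/def2-SVP, 4.9 kcal/mol at B3LYP-D3(BJ)/6-31G(d), 8.8 kcal/mol at M06-2X/6-31G(d), 12.1 kcal/mol at ωB97X-D/6-311+G(d,p) and 12.1 kcal/mol at ωB97M-V/def2-TZVP. Each method can then be held against the one that made the geometries. Level by level, set against B3LYP-D3(BJ)/def2-SVP, B3LYP-D3(BJ)/6-31G(d)//B3LYP-D3(BJ)/def2-SVP moves the barrier, counted from the separated molecules, by 0.8 kcal/mol, which counts as about the same, both in electronic energy in the gas phase. Next, set against B3LYP-D3(BJ)/def2-SVP, M06-2X/6-31G(d)//B3LYP-D3(BJ)/def2-SVP raises the barrier, counted from the separated molecules, by 3.1 kcal/mol, both in electronic energy in the gas phase. Then, set against B3LYP-D3(BJ)/def2-SVP, ωB97X-D/6-311+G(d,p)//B3LYP-D3(BJ)/def2-SVP raises the barrier, counted from the separated molecules, by 6.4 kcal/mol, both in electronic energy in the gas phase.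

The solvent comes last, with two continuum models for each of two solvents. For the polar nitrile solvent, the barrier, counted from the separated molecules, moves by 0.8 kcal/mol, which counts as about the same, on the way from the gas phase into a conductor-like polarizable continuum model of acetonitrile, at B3LYP-D3(BJ)/def2-SVP, in electronic energy, and the barrier, counted from the separated molecules, moves by 0.6 kcal/mol, which counts as about the same, on the way from the gas phase into the SMD (solvation model based on density) continuum model of acetonitrile, at B3LYP-D3(BJ)/def2-SVP, in electronic energy. For the aromatic hydrocarbon solvent, the barrier, counted from the separated molecules, moves by 0.4 kcal/mol, which counts as about the same, on the way from the gas phase into a conductor-like polarizable continuum model of toluene, at B3LYP-D3(BJ)/def2-SVP, in electronic energy, and the barrier, counted from the separated molecules, moves by 1.0 kcal/mol, which counts as about the same, on the way from the gas phase into the SMD (solvation model based on density) continuum model of toluene, at B3LYP-D3(BJ)/def2-SVP, in electronic energy.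

Where does the step lead? The path shows a reaction energy of -54.7 kcal/mol between the minima at the two ends of the path, in electronic energy at B3LYP-D3(BJ)/def2-SVP in the gas phase. The step has a reaction energy of -60.2 kcal/mol between the minima at the two ends of the path, in electronic energy at ωB97M-V/def2-TZVP//B3LYP-D3(BJ)/def2-SVP in the gas phase.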